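`CCC(=O)[C@@H](C)[c:2]1[n:5][s:3][c:8](=O)[o:9]1`

Groups at the reacting atoms, straight off the drawing: C2 carries a stereocentre carbon with one hydrogen and a methyl group on it, and that carbon is joined to the carbonyl carbon of an ethyl ketone; C8 carries an exocyclic carbonyl oxygen. The step as drawn: `CCC(=O)[C@@H](C)[c:2]1[n:5][s:3][c:8](=O)[o:9]1>>CCC(=O)[C@@H](C)[C:2]#[N+:5][S-:3].O=[C:8]=[O:9]`. As drawn, from left to right, this step is a loss of carbon dioxide from a 1,3,4-oxathiazol-2-one to a nitrile sulfide.

The left side is a single molecule built on a five-membered ring. Its ring atoms run C2, N5, S3, C8, O9, with O9 closing back onto C2. The right side is two molecules. One is the nitrile sulfide, an open chain running from C2 through N5 and ending in S3, with a formal positive charge on N5 and a formal negative charge on S3. The other is carbon dioxide, with C8 doubly bonded to both of its oxygens. C2-O9 breaks and S3-C8 breaks, both of them ring bonds. The right side has no newly joined pair of atoms. C2-N5, double in the ring as drawn, is triple on the right. C8-O9 rises to a double bond.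

Each reaction energy is taken between the separate, relaxed molecules of the two sides; the geometries come from B3LYP-D3(BJ)/def2-SVP and stay the same at both levels; the comparison is of electronic energies in the gas phase. At M06-2X/def2-TZVP this step's reaction energy is 17.5 kcal/mol; at ωB97M-V/def2-TZVP it is 22.1 kcal/mol: a shift of +4.6 kcal/mol. Among the 261 steps counted for this class, the same change of level shifts the reaction energy by +4.7 kcal/mol in the median, by +4.4 kcal/mol to +5.0 kcal/mol in eight of ten; among those counted, this step lies inside that span. As to a further step of the class, its reaction energy at M06-2X/def2-TZVP plus 4.7 kcal/mol stands for the one at ωB97M-V/def2-TZVP, usually to within 0.3 kcal/mol, as far as that span reaches from the median; such a margin covers the move from one level to the other and says nothing of the error left at the second. On this step: 17.5 kcal/mol plus 4.7 kcal/mol gives 22.2 kcal/mol, where ωB97M-V/def2-TZVP gives 22.1 kcal/mol, 0.1 kcal/mol away, inside the margin.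

How often such an estimate holds was counted on some computed cases of the class; for further cases it may hold less often.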